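`c1ccc(C[C@@H:5]2[CH:6]=[CH:9][CH2:8]2)cc1`

I start with what sits on the ring. C5 carries a benzyl group. C8 is a methylene end with no substituent. C6 and C9 each carry one hydrogen, and they share the double bond. The ring in the reactant has four atoms. The whole step, as drawn, is `c1ccc(C[C@@H:5]2[CH:6]=[CH:9][CH2:8]2)cc1>>c1ccc(C/[CH:5]=[CH:6]\[CH:9]=[CH2:8])cc1`.

Now the bonds. C5-C8 breaks. C5-C6 rises to a double bond. C9-C8 rises to a double bond. C6-C9 drops to a single bond. The ring is gone and an open diene stands in its place. In the product the benzyl group on C5 stands cis to C9 across C5-C6. I can read all that off the drawing.

From these structures one would expect a single pericyclic ring opening. The forecaster expected no intermediate, so the path should run in one stage through one transition state. The forecaster reasoned that the cis product requires the benzyl group to turn inward toward the diene. That inward turn should cost energy, and nothing in the benzyl group would offset the penalty. The forecaster therefore expected a barrier above that of the same ring without the benzyl group. At the transition state it expected a stretched breaking bond and a pi system only partly reorganised, so the transition state should be central.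

Now I walk the path. Energies are given in electronic energy at B3LYP-D3(BJ)/def2-SVP in the gas phase, unless something else is named, and a barrier is counted from the minimum at the reactant end of the path. By bond order is meant the Wiberg bond order in the IAO basis, by charge the IAO charge.

The bond to watch is C5-C8, the one that breaks. I look at it low on the climb. 4% into the stretch of the path in which the bonds change, the electronic energy at B3LYP-D3(BJ)/def2-SVP in the gas phase stands at 16.6 kcal/mol above the minimum at the reactant end of the path; C5-C8 is 1.82 Å long (bond order 0.92).

Next I want the top. Where along the stretch does it come? The transition state comes at 50% of the stretch of the path in which the bonds change. C5-C8 reaches half of its change at 53% of that stretch. The blind forecast that the transition state would be central holds: judged by how far the bond changes have come, the transition state is central.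

How high is that top? The calculation gives a 38.5 kcal/mol barrier in electronic energy above the minimum at the reactant end of the path at B3LYP-D3(BJ)/def2-SVP in the gas phase. Right beside it stands a 41.2 kcal/mol barrier in electronic energy above the minimum at the reactant end of the path at ωB97M-V/def2-TZVP//B3LYP-D3(BJ)/def2-SVP in the gas phase. On the height, the blind forecast of 36.0 kcal/mol for the barrier in electronic energy above the minimum at the reactant end of the path at B3LYP-D3(BJ)/def2-SVP in the gas phase came out 2.5 kcal/mol too low.

I commit to those numbers and go on toward the diene. Past the saddle point I return to the same bond and read its length and order once more. 73% into the stretch of the path in which the bonds change, the electronic energy at B3LYP-D3(BJ)/def2-SVP in the gas phase stands at 31.6 kcal/mol above the minimum at the reactant end of the path; C5-C8 is 2.36 Å long (bond order 0.30).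

One question remains: how does the whole path run? The blind forecast that the path would run in one stage holds: along the path the bonds change in one stage.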